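`C1CC[CH:8]=[N+:6]([O-:2])C1.COC[C:1]#[N:7]`

The ring to keep in view has five atoms: O2, N6 and C8 from one molecule, C1 and N7 from the other. Here is the step as drawn: `C1CC[CH:8]=[N+:6]([O-:2])C1.COC[C:1]#[N:7]>>COC[C:1]1=[N:7][C@@H:8]2CCCC[N:6]2[O:2]1`.

In `[O-:2][N+:6]1=[CH:8]CCCC1` a six-membered ring holds N6, which carries O2 and is joined to C8 by a double bond. N6 bears the positive formal charge and O2 the negative one. In `COC[C:1]#[N:7]` C1 and N7 are joined by a triple bond, and C1 carries the methoxymethyl group. Two bonds form: C8-N7 and O2-C1. C8-N6 drops to a single bond. N7-C1 is drawn triple on the left and double on the right. The product `COC[C:1]1=[N:7][C@@H:8]2CCCC[N:6]2[O:2]1` holds a five-membered ring fused to the six-membered one, and the two rings share N6 and C8.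

As drawn, from left to right, this step is a 1,3-dipolar cycloaddition of a nitrone to a cyano group.

What is open for me here: how high is the saddle point above the starting molecules? Which number do I quote as the barrier when one saddle point carries several? How far does each term move it? And where does the step end?

Bare electronic energy is the place to start. Unless something else is named, barriers are counted from the separated molecules and given in electronic energy, in the gas phase, at ωB97M-V/def2-TZVP//B3LYP-D3(BJ)/def2-SVP. The calculation puts the saddle point at an 8.9 kcal/mol barrier above the separated molecules, in electronic energy at ωB97M-V/def2-TZVP//B3LYP-D3(BJ)/def2-SVP in the gas phase.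

Now the corrections, one rung at a time, on the same saddle point. Note to self: every shift names its own setting; read it there.

Zero-point energy is the first rung. With it, the saddle point stands at a 10.4 kcal/mol barrier above the separated molecules, in electronic energy with zero-point energy at ωB97M-V/def2-TZVP//B3LYP-D3(BJ)/def2-SVP in the gas phase. As a shift, at B3LYP-D3(BJ)/def2-SVP in the gas phase, electronic energy with zero-point energy in place of electronic energy raises the barrier, counted from the separated molecules, by 1.5 kcal/mol.

Enthalpy is the second rung. The enthalpy of activation is the enthalpy of the saddle point minus that of the separated molecules, with zero-point and thermal terms included. This rung has a 9.8 kcal/mol barrier above the separated molecules, in enthalpy at ωB97M-V/def2-TZVP//B3LYP-D3(BJ)/def2-SVP in the gas phase. At B3LYP-D3(BJ)/def2-SVP in the gas phase, enthalpy in place of electronic energy moves the barrier, counted from the separated molecules, by 0.9 kcal/mol: the two values count as about the same.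

Free energy comes next, and two choices enter with it: how the low modes are treated and which standard state applies. What does the plain harmonic treatment give? The saddle point lands at a 23.0 kcal/mol barrier above the separated molecules, in free energy (harmonic, 1 atm) at ωB97M-V/def2-TZVP//B3LYP-D3(BJ)/def2-SVP in the gas phase. Seen as a shift, at B3LYP-D3(BJ)/def2-SVP in the gas phase, free energy (harmonic, 1 atm) in place of electronic energy raises the barrier, counted from the separated molecules, by 14.1 kcal/mol. Switching to the Grimme treatment of the low modes brings a 23.8 kcal/mol barrier above the separated molecules, in free energy (low modes after Grimme, 1 atm) at ωB97M-V/def2-TZVP//B3LYP-D3(BJ)/def2-SVP in the gas phase.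

The standard state is the last switch. With harmonic modes, the new value is a 21.1 kcal/mol barrier above the separated molecules, in free energy (harmonic, 1 M) at ωB97M-V/def2-TZVP//B3LYP-D3(BJ)/def2-SVP in the gas phase. With the Grimme treatment, the entry is a 21.9 kcal/mol barrier above the separated molecules, in free energy (low modes after Grimme, 1 M) at ωB97M-V/def2-TZVP//B3LYP-D3(BJ)/def2-SVP in the gas phase. The matching shift: at B3LYP-D3(BJ)/def2-SVP in the gas phase, free energy (low modes after Grimme, 1 M) in place of electronic energy raises the barrier, counted from the separated molecules, by 13.0 kcal/mol.

Where does the step lead, once both new bonds stand in the ring? The path closes with a -14.6 kcal/mol reaction energy between the minima at the two ends of the path, in electronic energy at B3LYP-D3(BJ)/def2-SVP in the gas phase. The same two minima show a -16.9 kcal/mol reaction energy between the minima at the two ends of the path, in electronic energy at ωB97M-V/def2-TZVP//B3LYP-D3(BJ)/def2-SVP in the gas phase.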